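`CC(=O)/[CH:5]=[N+:9](/C)[O-:2].CS[C:3]#[CH:6]>>CS[C:3]1=[CH:6][O:2][N:9](C)[C@@H:5]1C(C)=O`

`CC(=O)/[CH:5]=[N+:9](/C)[O-:2].CO[C:3]#[CH:6]>>CO[C:3]1=[CH:6][O:2][N:9](C)[C@@H:5]1C(C)=O`

The pair shown is made of two reactions of a single class: each time, from left to right as drawn, a 1,3-dipolar cycloaddition of a nitrone to an alkyne.

Both reactions share one left-hand molecule, the nitrone, in which C5 carries an acetyl group and a hydrogen and is double-bonded to N9. N9 carries a methyl group and a formal positive charge, and O2, bound to N9, carries a formal negative charge. The other left-hand molecule in each case is a terminal alkyne, with the triple bond C3-C6 and a hydrogen on C6. The right-hand side of each reaction is a single neutral molecule, with a ring of five atoms running C3, C6, O2, N9, C5 and back to C3. Two bonds are new on that side, C5-C3 and O2-C6, and each closes the ring. C5-N9 is a double bond on the left-hand side and a single bond on the right-hand side; C3-C6 is a triple bond on the left-hand side and a double bond on the right-hand side. The formal charges on N9 and O2 are gone. The one changed group stands on C3: a methylthio group, joined through sulfur, in the methylthio member, and a methoxy group, joined through oxygen, in the methoxy member. On the left-hand side this group sits on an alkyne carbon, and on the right-hand side on a ring carbon; on each side that carbon is C3, an atom whose bonds change.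

Lower means further towards the negative; at 1.0 kcal/mol or less apart, two reaction energies are too close to call; right-hand side less left-hand side, taken between the separate, relaxed molecules of the two sides: that is either member's reaction energy; structures are not part of the comparison: reactants and products are those optimised at B3LYP-D3(BJ)/def2-SVP for both levels; what is compared throughout is the electronic reaction energy in the gas phase.

At M06-2X/def2-TZVP the methylthio member shows a reaction energy of -46.4 kcal/mol, the methoxy member one of -49.8 kcal/mol; the two differ by 3.4 kcal/mol, with the methoxy member the lower.

Taken at ωB97M-V/def2-TZVP, the reaction energy is -49.4 kcal/mol in the methylthio member's case and -52.9 kcal/mol in the methoxy member's; the difference comes to 3.5 kcal/mol, and the lower value belongs to the methoxy member.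

Run the methoxy member's reaction forwards and the methylthio member's backwards, on paper: the energy of that exchange is the methoxy member's reaction energy less the methylthio member's.

The shifts from M06-2X/def2-TZVP to ωB97M-V/def2-TZVP are -3.0 kcal/mol (the methylthio member) and -3.1 kcal/mol (the methoxy member): the difference goes from -3.4 kcal/mol to -3.5 kcal/mol, a change of 0.1 kcal/mol.

From 451 reactions of this class 474 pairs were formed and counted: one reaction energy shifts by 2.8 kcal/mol and a pair's difference by 0.3 kcal/mol (median sizes); in eight pairs out of ten the difference changes by 0.6 kcal/mol at most; for the 319 pairs that can be ranked at M06-2X/def2-TZVP, the ranking at ωB97M-V/def2-TZVP is the same in 298, reversed in none and too close to call in 21; this pair is one of the pairs counted for the class.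

On a further pair from this class, carry the difference at M06-2X/def2-TZVP over unchanged; eight times out of ten the difference at ωB97M-V/def2-TZVP lies within 0.6 kcal/mol of that; the lower member stays the lower in 298 of 319 pairs that can be ranked; for a single reaction energy the median shift is 2.8 kcal/mol: at least twice a difference's 0.3 kcal/mol; what is measured is the change of level, not the error of either level.

This pair's own difference changes by 0.1 kcal/mol between the two settings, within the rule's 0.6 kcal/mol; and the methoxy member keeps the lower reaction energy from M06-2X/def2-TZVP to ωB97M-V/def2-TZVP.

How often such an estimate holds was counted on some computed cases of the class; for further cases it may hold less often.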